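Question: for the fragmentation `C=[C:1](/[N:2]=[C:5](/C)[NH2:4])[CH2:8]C>>C[CH3:8].[H]/[N:4]=[C:5](\C)[N:2]=[C:1]=C`, what would a reader of the bare structures forecast for the saddle point and the barrier, and what does the calculation give?

The forecaster pictured the step as a hydrogen shift coupled to a fragmentation inside a ring of six atoms. The forecaster reasoned that parting a carbon-carbon single bond to a plain alkyl group would be the costly part. It reasoned that the ethyl group would draw no help from the conjugated nitrogen system next to it. The forecaster judged the departing carbon a poor taker of hydrogen and thought that the amino nitrogen would grip its hydrogen tightly. It reasoned that the cumulated product would be only slightly stabilised by its imine neighbour. The forecaster concluded that the barrier should be a high one, though it did not expect the ease of an extrusion of a small stable molecule. For the geometry, the forecaster expected a carbon-carbon distance stretched past a single bond but short of separation. It expected the hydrogen to sit roughly between nitrogen and carbon, slightly closer to carbon. The forecaster judged that a long carbon-carbon bond and a partly transferred hydrogen should make the transition state central.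

The structures as drawn set the frame. In the reactant `C=[C:1](/[N:2]=[C:5](/C)[NH2:4])[CH2:8]C`, H4 sits on N4 and the ethyl carbon C8 is bonded to C1. In the products `C[CH3:8]` and `[H]/[N:4]=[C:5](\C)[N:2]=[C:1]=C`, C8-H4 forms, N4-H4 breaks and C8-C1 breaks. The atoms H4, N4, C5, N2, C1 and C8 make up the ring of six at the saddle point.

Bond orders (Wiberg, IAO basis) and IAO charges are ours, at B3LYP-D3(BJ)/def2-SVP on the geometries of the RGD1 data set. The saddle point and the energies are that set's own: electronic energies at B3LYP-D3/TZVP in the gas phase, each side as the set optimised it, each molecule on its own. The set assigned the saddle point to this reaction with a trained classifier, and it reports no path followed from it at a DFT level.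

At the saddle point the calculation gives 1.35 Å for C8-H4 and 1.36 Å for N4-H4 and 2.19 Å for C8-C1 at the transition state. The matching bond orders come next: the calculation gives a bond order of 0.45 for C8-H4, and the bond order of N4-H4 at the transition state, 0.40, and that of C8-C1, 0.36, are about the same. On how far each has come: C8-H4 stands at 46% of its change in bond order at the transition state, and N4-H4 stands at 55% of its change in bond order. For the carbon-carbon bond, C8-C1 stands at 64% of its change in bond order. Over the set, on average the three forming and breaking bonds stand at 55% of their change in bond order. Within the ring the calculation also gives a bond order of 1.54 for C5-N4, a bond order of 1.29 for C5-N2 and a bond order of 1.55 for C1-N2. The charges at the two carbon atoms that part are -0.40 e on C8 and 0.20 e on C1.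

Now the energies. The calculation gives a barrier of 71.9 kcal/mol above the reactant. Across the step it gives a reaction energy of 31.5 kcal/mol. For the back reaction it gives a reverse barrier of 40.4 kcal/mol above the separate products.

On the forming bond to hydrogen: the blind forecast of 1.40 Å for C8-H4 at the transition state is 0.05 Å longer than the calculated value and counts as a hit. On the breaking carbon-carbon bond: the forecast of 2.15 Å for C8-C1 is 0.04 Å shorter than the calculated value and counts as a hit. On the look of the saddle point: the blind forecast that the transition state would be central holds: the transition state is central. On the energy: the blind forecast of 48.0 kcal/mol for the barrier lies 23.9 kcal/mol under the calculated value.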